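Step to reread later: `C1[CH:8]N(C(C1)=O)Cc1ccccc1C.COC(=O)[CH:3]=[CH2:5]>>O=C1CC[C@H:8]([CH2:5][CH:3]C(=O)OC)N1Cc1ccccc1C`. Reading the drawing, the substrate holds a five-membered ring of one nitrogen and four carbons, one of them a carbonyl carbon. C8 is bonded to the ring nitrogen and to a ring methylene, and it carries one hydrogen and an open valence. The carbonyl carbon is the other ring neighbour of that nitrogen, which also bears an ortho-methylbenzyl group. In the methyl acrylate, C5 is the methylene end of the double bond, and C3 carries one hydrogen and the ester group. Comparing the two sides of the drawing, the new bond C8-C5 forms and C5-C3 becomes a single bond. In the product, C3 holds the open valence, right beside the ester group. As drawn, the step is an attack of a carbon radical on an alkene with an acceptor group.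

Open questions for the transition state: how close are C8 and C5, and how far has C5-C3 stretched? The optimised structure has C8-C5 measuring 2.31 Å at the saddle and a C5-C3 distance of 1.35 Å in the transition state. For scale, the alkene bond has C5-C3 of length 1.33 Å at the start of the path, against a C5-C3 distance of 1.48 Å at the end of the path. The new bond has C8-C5 at 1.55 Å at the product end of the path.

Now the energies. For these notes, barriers start from the partners' complex, in gas-phase electronic energy. The origin of the energies and structures is a neural network potential named OrbMol v2. How large is the barrier? The computation gives a 3.5 kcal/mol barrier. And where does the step finish? It comes with a reaction energy that comes to -21.1 kcal/mol from start to end of the path. One conformer and arrangement of the partners was followed, and a lower one may exist. The potential mimics ωB97M-V/def2-TZVPD.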